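Groups first, straight off the drawing. The diene `Br[C:9]([CH:1]=[CH2:8])=[CH2:4]` is a chain of four carbons, C4, C9, C1 and C8, with double bonds at C9-C4 and C8-C1. C9 carries a bromine, C1 carries one hydrogen, and C4 and C8 are the methylene ends. The other molecule, `O=C1OCC[C:7]1=[CH2:6]`, is a five-membered ring ester: the ring holds the carbonyl carbon, the ring oxygen, two methylene carbons and C7, and C7 stands right next to the carbonyl carbon. Outside the ring, C7 has a double bond to the methylene carbon C6.

The step drawn here, read from left to right, is a Diels-Alder reaction.

The product `O=C1OCC[C@@:7]12[CH2:4][C:9](Br)=[CH:1][CH2:8][CH2:6]2` has a six-membered ring made of C7, C4, C9, C1, C8 and C6, and C7 is the one atom it shares with the ring ester. Two bonds are new. C4-C7 forms, joining the methylene end beside the bromine-bearing C9 to the ring carbon beside the carbonyl. C8-C6 forms, joining the other two methylene ends. C9-C4 drops to a single bond, C8-C1 drops to a single bond, and C6-C7 drops to a single bond. C1-C9 rises to a double bond, the only one in the new ring.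

The energies are electronic, in the gas phase; one set of geometries, optimised at B3LYP-D3(BJ)/def2-SVP, serves both levels; a reaction energy is the difference between the separate, relaxed molecules of the two sides. This step's reaction energy is -48.3 kcal/mol at B3LYP-D3(BJ)/def2-SVP and -40.6 kcal/mol at B3LYP-D3(BJ)/def2-TZVP, a shift of +7.7 kcal/mol. Over 4,069 counted steps of this class, the median shift is +7.6 kcal/mol and eight of ten fall between +5.0 kcal/mol and +8.9 kcal/mol; this step, one of those counted, lies inside that span. On a further step of the class, the class's rule gives its reaction energy at B3LYP-D3(BJ)/def2-TZVP as the one at B3LYP-D3(BJ)/def2-SVP plus 7.6 kcal/mol, give or take 2.6 kcal/mol (how far the span above reaches from its median); the margin is on the shift between the two levels alone, not on how accurate either level is. On this step: -48.3 kcal/mol plus 7.6 kcal/mol gives -40.7 kcal/mol, where B3LYP-D3(BJ)/def2-TZVP gives -40.6 kcal/mol; 0.1 kcal/mol apart, inside the margin. On the same geometries the more reliable ωB97M-V/def2-TZVP gives this step a reaction energy of -49.4 kcal/mol.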